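A: How high is the barrier in this step?

B: Start from the drawing, a rhodium complex with a pyridyl triazine ligand. `[Rh+2:5]<-1<-2<-3<-4(<-[n:3]5nc6c(C(OC6(C)C)(C)C)nc5-c5[cH:4]c(C(C)(C)C)ccn5)(<-[c-]5([c]4(C)[c]3(C)[c]1([c]52C)C)C)[O:2]C(C)=[O:1]>>[Rh+2:5]<-1<-2<-3<-45(<-[c]6(C)[c]1(C)[c]2(C)[c]3(C)[c-]64C)(<-[n:3]1nc2C(C)(C)OC(C)(C)c2nc1-c1[c:4]5c(C(C)(C)C)ccn1)<-[O:2]=C([OH:1])C`

A: What happens here is a metalation of an aromatic carbon by rhodium, with the proton passed to a bound carboxylate.

B: Agreed, and we can walk it point by point.

A: What supplies the geometries?

B: Behind energies and coordinates stands OrbMol v2 (a neural network potential).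

A: What sits on the metal?

B: In the starting complex Rh5 holds pentamethylcyclopentadienyl and acetate. N3 of a triazine ring also sits on Rh5. That ring carries a pyridine ring and shares an edge with a five-membered ring that holds an oxygen and methyl groups.

A: Where is C4?

B: It is a pyridine carbon bearing H4, between the carbon that joins the rings and the carbon with the tert-butyl group.

A: Is C4 already near the metal?

B: At the start C4 is within reach of Rh5, a contact that is not drawn.

A: Which bonds change?

B: In the drawing Rh5-C4 and H4-O1 form while C4-H4 breaks. At the end N3 and C4 close a five-membered ring on Rh5, and acetic acid stays on the metal through O2.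

A: What charge does the whole carry?

B: The whole bears one positive charge, and the counterion was left out.

A: How does the shape move along the path?

B: Rh5-C4 is 2.62 Å in the reactant form, 2.27 Å at the saddle point and 2.11 Å in the product form. C4-H4 is 1.08 Å in the reactant form and 1.38 Å at the saddle point. H4-O1 is 1.27 Å at the saddle point and 0.99 Å in the product form.

A: What path does H4 take between C4 and O1?

B: The angle C4-H4-O1 measures 169° in the transition structure.

A: And what happens at O2?

B: At the saddle point Rh5-O2 stands at 2.10 Å; it is 2.05 Å in the reactant form and 2.17 Å in the product form.

A: Does the barrier include every earlier change at the acetate?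

B: Opening the carboxylate chelate comes before this step and is not in the barrier.

A: Are the energies used as they come?

B: OrbMol v2 approximates ωB97M-V/def2-TZVPD; a small network taught at that level on like steps corrected the electronic energies.

A: Which energy is counted, and from where?

B: Barriers start from the starting minimum, in gas-phase electronic energy.

A: And the barrier?

B: The step needs a climb of 12.0 kcal/mol to the saddle point.

A: The path was traced from a single starting conformer.

B: Counted from the start, the final form is 1.1 kcal/mol higher. That leaves 10.9 kcal/mol for the reverse step.

A: What is left out of these energies?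

B: Electronic energies contain no zero-point energy, while a hydrogen moves in this step.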